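How high is the barrier of this step, if one saddle point can be quoted as so many different numbers?

Look first at the groups on the reacting atoms in `FC(F)(F)[C:5]([CH:2]=[CH2:4])=[CH2:7].O=C/[CH:8]=[CH:1]/Cl>>O=C[C@H:8]1[CH2:4][CH:2]=[C:5](C(F)(F)F)[CH2:7][C@@H:1]1Cl`. In the first molecule a trifluoromethyl group sits on C5, an inner atom of the chain C4, C2, C5, C7. In the second molecule an aldehyde group sits on C8 and a chlorine sits on C1, the two ends of one double bond. The two new bonds are C4-C8 and C7-C1. C2-C5 rises to a double bond, while C4-C2, C5-C7 and C8-C1 each drop to a single bond. The product holds a six-membered ring. The step drawn here, read from left to right, is a Diels-Alder reaction. At the transition state the reacting atoms form a ring of six atoms, and its shape is endo, with the aldehyde group s-cis to the C8-C1 double bond.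

The forecaster reasoned that the aldehyde group would make the second molecule electron poor, which should help. It reasoned that the trifluoromethyl group would drain electron density from the diene and weaken it as a donor. It expected the chlorine to hinder the C7-C1 bond, and it expected these effects to push the barrier upward. For the whole step, the forecaster reasoned that trading two pi bonds for two sigma bonds should be strongly downhill. It expected the neighbouring chlorine and aldehyde groups in the product to give some of that energy back.

Now let us settle the convention: the level is ωB97M-V/def2-TZVP//B3LYP-D3(BJ)/def2-SVP in the gas phase and the energies are given in electronic energy, unless something else is named; a barrier is counted from the separated molecules. For this step the calculation gives a barrier in electronic energy above the separated molecules at ωB97M-V/def2-TZVP//B3LYP-D3(BJ)/def2-SVP in the gas phase that comes to 16.8 kcal/mol. The blind forecast of 21.0 kcal/mol for the barrier in electronic energy above the separated molecules at ωB97M-V/def2-TZVP//B3LYP-D3(BJ)/def2-SVP in the gas phase was 4.2 kcal/mol too high.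

Now keep the saddle point and change the kind of energy. Next in line stands a barrier in electronic energy with zero-point energy above the separated molecules at ωB97M-V/def2-TZVP//B3LYP-D3(BJ)/def2-SVP in the gas phase that comes to 18.5 kcal/mol. After that comes a barrier in enthalpy above the separated molecules at ωB97M-V/def2-TZVP//B3LYP-D3(BJ)/def2-SVP in the gas phase that comes to 17.7 kcal/mol.

The free energy of activation is the difference in Gibbs free energy between the saddle point and the starting molecules, at a chosen temperature and standard state. Here the calculation arrives at a barrier in free energy (harmonic, 1 atm) above the separated molecules at ωB97M-V/def2-TZVP//B3LYP-D3(BJ)/def2-SVP in the gas phase that comes to 31.8 kcal/mol. The treatment of the low modes changes it to a barrier in free energy (low modes after Grimme, 1 atm) above the separated molecules at ωB97M-V/def2-TZVP//B3LYP-D3(BJ)/def2-SVP in the gas phase that comes to 32.6 kcal/mol. The standard state is the last choice of this kind. The two remaining values are a barrier in free energy (harmonic, 1 M) above the separated molecules at ωB97M-V/def2-TZVP//B3LYP-D3(BJ)/def2-SVP in the gas phase that comes to 29.9 kcal/mol and a barrier in free energy (low modes after Grimme, 1 M) above the separated molecules at ωB97M-V/def2-TZVP//B3LYP-D3(BJ)/def2-SVP in the gas phase that comes to 30.7 kcal/mol.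

Next, hold the geometries fixed and change the method. The barrier in electronic energy above the separated molecules in the gas phase, always with the saddle point and the minima on both sides as optimised at B3LYP-D3(BJ)/def2-SVP, comes to 9.5 kcal/mol at B3LYP-D3(BJ)/def2-SVP, 20.2 kcal/mol at B3LYP/6-31G(d), 14.7 kcal/mol at B3LYP-D3(BJ)/def2-TZVP, 12.2 kcal/mol at M06-2X/6-31G(d) and 16.8 kcal/mol at ωB97M-V/def2-TZVP. Taken one at a time, in electronic energy in the gas phase, the change from B3LYP-D3(BJ)/def2-SVP to B3LYP/6-31G(d)//B3LYP-D3(BJ)/def2-SVP raises the barrier, counted from the separated molecules, by 10.7 kcal/mol. Likewise, in electronic energy in the gas phase, the change from B3LYP-D3(BJ)/def2-SVP to B3LYP-D3(BJ)/def2-TZVP//B3LYP-D3(BJ)/def2-SVP raises the barrier, counted from the separated molecules, by 5.2 kcal/mol, and in electronic energy in the gas phase, the change from B3LYP-D3(BJ)/def2-SVP to M06-2X/6-31G(d)//B3LYP-D3(BJ)/def2-SVP raises the barrier, counted from the separated molecules, by 2.7 kcal/mol.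

Solvent comes last. Here going from the gas phase to a conductor-like polarizable continuum model of acetonitrile at B3LYP-D3(BJ)/def2-SVP, in electronic energy, moves the barrier, counted from the separated molecules, by 0.2 kcal/mol, which counts as about the same, and going from the gas phase to the SMD (solvation model based on density) continuum model of acetonitrile at B3LYP-D3(BJ)/def2-SVP, in electronic energy, moves the barrier, counted from the separated molecules, by 0.6 kcal/mol, which counts as about the same. Then going from the gas phase to a conductor-like polarizable continuum model of toluene at B3LYP-D3(BJ)/def2-SVP, in electronic energy, moves the barrier, counted from the separated molecules, by 0.1 kcal/mol, which counts as about the same, and going from the gas phase to the SMD (solvation model based on density) continuum model of toluene at B3LYP-D3(BJ)/def2-SVP, in electronic energy, moves the barrier, counted from the separated molecules, by 0.1 kcal/mol, which counts as about the same.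

Where does the step lead? The path ends with a reaction energy of -42.6 kcal/mol in electronic energy between the minima at the two ends of the path at ωB97M-V/def2-TZVP//B3LYP-D3(BJ)/def2-SVP in the gas phase. Beside it stands a reaction energy of -39.0 kcal/mol in electronic energy between the minima at the two ends of the path at B3LYP-D3(BJ)/def2-SVP in the gas phase. The third value is a reaction energy of -50.1 kcal/mol in electronic energy between the separate, relaxed molecules of the two sides at ωB97M-V/def2-TZVP//B3LYP-D3(BJ)/def2-SVP in the gas phase. The blind forecast of -36.0 kcal/mol for the reaction energy in electronic energy between the separate, relaxed molecules of the two sides at ωB97M-V/def2-TZVP//B3LYP-D3(BJ)/def2-SVP in the gas phase was 14.1 kcal/mol too high.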